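Both molecules carry one reacting core, and the drawn structures already say where they part. In the methoxymethyl member, `COC[CH2:6][CH2:2][O:7][C:8](SC)=[S:9]`, C2 carries O7, O7 is bonded to C8, and C8 bears S9 by a double bond as well as a methylthio group; C2 is also bonded to C6, which carries H6 and the methoxymethyl group. The cyanomethyl member, `CS[C:8](=[S:9])[O:7][CH2:2][CH2:6]CC#N`, has the cyanomethyl group on C6 and is otherwise drawn alike. The step is drawn as `COC[CH2:6][CH2:2][O:7][C:8](SC)=[S:9]>>COC[CH:6]=[CH2:2].CS[C:8](=[O:7])[SH:9]`. H6-S9 forms while H6-C6 and C2-O7 break, and the reacting atoms form a ring of six atoms at the transition state. C6-C2 and O7-C8 each rise to a double bond, and C8-S9 drops to a single bond. Each varied group stands on an atom that gives up a bond, with its functional end one methylene removed from C6.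

From the structures one would expect inductive effects to decide the comparison. The forecaster pictured H6 moving to S9 as a rather proton-like hydrogen. It reasoned that a pull on electrons at C6 would make H6 easier to deliver. It judged the cyano group a considerably stronger pull than the methoxy group. The forecaster expected the cyanomethyl member to have the lower barrier. It also expected the methylene to insulate the group and to keep the gap between the two barriers limited.

Unless something else is named, an energy here is an electronic energy at ωB97M-V/def2-TZVP on geometries from B3LYP-D3(BJ)/def2-SVP in the gas phase, and a barrier is counted from the reactant at its lowest located minimum. The blind forecast that the cyanomethyl member would have the lower barrier holds: the barrier in electronic energy above the reactant at its lowest located minimum at ωB97M-V/def2-TZVP//B3LYP-D3(BJ)/def2-SVP in the gas phase for the cyanomethyl member, 46.1 kcal/mol, is lower than that for the methoxymethyl member, 47.3 kcal/mol. As to the size of the effect, the blind forecast of 1.2 kcal/mol for the gap by which the cyanomethyl member would lie below the other, both barriers taken in electronic energy above the reactant at its lowest located minimum at ωB97M-V/def2-TZVP//B3LYP-D3(BJ)/def2-SVP in the gas phase, came out exactly right, which counts as a hit. The barrier in electronic energy above the reactant at its lowest located minimum at ωB97M-V/def2-TZVP//B3LYP-D3(BJ)/def2-SVP in the gas phase of the methoxymethyl member lies 1.2 kcal/mol above that of the cyanomethyl member.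

Each transition state can now be taken bond by bond. Charges are IAO charges and bond orders are Wiberg bond orders in the IAO basis, at B3LYP-D3(BJ)/def2-SVP. The varied group stands on C6. The bond to ask about next is H6-C6. C2-O7 is further along than H6-C6 at the transition state of the methoxymethyl member, and C2-O7 is further along than H6-C6 at the transition state of the cyanomethyl member. The bond forming to sulfur comes next. At the transition state of the methoxymethyl member, C2-O7 is further along than H6-S9, and at the transition state of the cyanomethyl member, H6-S9 is less advanced than C2-O7. Across the ring, the two members are about the same in the H6-S9 distance, the H6-C6 distance, the C2-O7 distance, the charge on H6, the charge on C2 and the charge on O7, all at the transition state. The two ends of the hydrogen transfer carry -0.27 e on C6 at the transition state of the methoxymethyl member and -0.20 e on S9. Their counterparts are -0.25 e on C6 at the transition state of the cyanomethyl member and -0.18 e on S9. As for the position along the path, the transition state is central in both members.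

On the product side of the step, the reaction energy in electronic energy between the separate, relaxed molecules of the two sides at ωB97M-V/def2-TZVP//B3LYP-D3(BJ)/def2-SVP in the gas phase for the methoxymethyl member, 15.0 kcal/mol, is higher than that for the cyanomethyl member, 12.6 kcal/mol. Finally, on the level that supplied the geometries, the barrier in electronic energy above the reactant at its lowest located minimum at B3LYP-D3(BJ)/def2-SVP in the gas phase for the cyanomethyl member, 41.0 kcal/mol, and that for the methoxymethyl member, 41.4 kcal/mol, are about the same.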